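Notes to self, one step. The structures in front of the forecaster: `C1(=O)Nc2ccc(c(C#C[C@@H]([NH2+:8][C@:2]([O-:10])(Oc3ccccc3)OC(C)(C)C)[C@@H](C)O)c2/C1=C/c1[nH]ccc1OC)F.[O:1]=[c:7]1cccc[nH:6]1>>c1c(O[C@:2]([OH:10])(OC(C)(C)C)[NH:8][C@H](C#Cc2c3/C(C(Nc3ccc2F)=O)=C/c2c(OC)cc[nH]2)[C@H](O)C)cccc1.[c:7]1(cccc[n:6]1)[OH:1]`. The forecaster thought at once that the pyridone would act as a two-ended shuttle. It pictured N6 handing H6 to O10 and O1 taking H8 from N8 in a single event.

The drawing shows a proton relay via 2-pyridone that turns a zwitterionic tetrahedral adduct into the neutral one.

As drawn, N8 and O10 are both bonded to C2, N8 with a formal plus and O10 with a formal minus. In the pyridone, H6 is on N6 and O1 is the carbonyl oxygen on C7. Two bonds form, O10-H6 and H8-O1, and two break, N8-H8 and N6-H6.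

The forecaster reasoned that nothing would screen the ammonium and the alkoxide from each other. It expected neutralising them to be strongly favourable, even after paying for the change in the pyridone. The forecaster pictured a cyclic array of contacts spanning N8 and O10. It judged the oxyanion a powerful base and the ammonium a good acid, and it expected both contacts to be short and strong in the reactant. The forecaster judged that only light atoms would need to move. It inferred a figure for the barrier from these points alone. It expected H6 to sit near the middle of the gap between N6 and O10 and slightly closer to N6. It reasoned that a strongly exothermic step would put H6 there. The forecaster guessed a length for the stretched N6-H6 and one for the forming O10-H6 from that picture.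

Now the calculation. The origin of energies and coordinates is the neural network potential OrbMol v2. For the energies, gas-phase electronic energy is meant, counted from the reactant-side minimum, unless noted; in that minimum the molecules form one complex. Setting the two sides of the step against each other gives a reaction energy of -2.9 kcal/mol from one end of the path to the other, the products staying together as one complex. The climb comes out as a barrier of 4.9 kcal/mol, and the blind guess of 3.0 kcal/mol for the barrier proved 1.9 kcal/mol too low. The barrier is that of a single starting conformer.

Next the geometry, in lengths and bond orders, and Wiberg bond orders stem from GFN2-xTB. Take H8 on the N8 side. The reactant has an N8-H8 distance of 1.05 Å at the path's reactant end. The saddle point shows N8-H8 at 1.34 Å in the transition structure and H8-O1 at 1.18 Å at the saddle. The product has an H8-O1 length of 0.99 Å in the path's last minimum. Back at the saddle point, the same two bonds carry a bond order of 0.40 for N8-H8 at the transition state and a bond order of 0.47 for H8-O1. Two carbon-oxygen bonds belong in these notes too, with a bond order of 1.34 for O1-C7 and a bond order of 1.23 for C2-O10.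

Now H6. The reactant has N6-H6 of length 1.04 Å at the reactant end of the path. At the saddle point this bond shows a bond order of 0.69 for N6-H6 at the saddle point. The computed structure has N6-H6 of length 1.10 Å in the transition structure; the guess of 1.20 Å for N6-H6 came out 0.10 Å too long. N8-H8 at the transition state, 1.34 Å, is longer than N6-H6, 1.10 Å.

The other bond to H6 is O10-H6. In the product the calculation yields O10-H6 of length 1.00 Å in the path's last minimum. The saddle point gives this bond a bond order of 0.20 for O10-H6 at the transition state. The same structure has an O10-H6 length of 1.46 Å in the transition state, and the guess of 1.30 Å for O10-H6 proved 0.16 Å too short. The potential mimics ωB97M-V in def2-TZVPD. To match DFT on steps of this kind, the energy of the saddle point was lowered by three tenths of a kcal/mol.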